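Which bonds have to be made and broken between the named atoms in `N#C[C:4]1=[CH:7]C(=O)C=CC1=O.FC(F)(F)[C:10](=[O:6])[O:8][OH:5]>>N#C[C@@:4]12C(=O)C=CC(=O)[C@@H:7]1[O:5]2.FC(F)(F)[C:10]([OH:6])=[O:8]`, and how high is its barrier?

The step drawn here, read from left to right, is an epoxidation of an alkene by a peracid (the Prilezhaev reaction).

Three bonds have to be made: C4-O5, C7-O5 and H5-O6. Two have to be broken: O5-H5 and O5-O8. Three further bonds change their order in the same step: C4-C7 drops to a single bond, C10-O6 drops to a single bond, and O8-C10 rises to a double bond.

Now let us look at what carries those atoms. The alkene partner is a benzoquinone with a cyano group, a six-membered carbon ring with two carbonyl groups opposite each other and two ring double bonds. C4 and C7 are the ends of one of these double bonds; the other double bond has no named atoms. C4 bears the cyano group and no hydrogen, whereas C7 bears one hydrogen, and each of the two is also bonded to a ring carbonyl carbon.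

The peracid is an open chain. C10 bears the trifluoromethyl group, a doubly bonded O6 and a singly bonded O8; O8 is joined to O5, and O5 is the terminal oxygen, carrying H5. H5 and O6 therefore belong to the same molecule.

The new ring in the main product has three atoms, C4, C7 and O5, and is fused to the six-membered ring, which keeps both carbonyl groups and its other double bond. The second product is trifluoroacetic acid, with the former H5 on O6 and with O8 as its carbonyl oxygen.

Gas phase, electronic energies, barriers from the separated molecules; the geometries come from B3LYP-D3(BJ)/def2-SVP.

This step's barrier is 15.6 kcal/mol at B3LYP-D3(BJ)/def2-SVP and 29.4 kcal/mol at ωB97M-V/def2-TZVP: it moves by +13.8 kcal/mol.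

Over 149 steps of the class, computed alike, that change has a median of +12.4 kcal/mol; its middle eight tenths run from +10.9 kcal/mol to +13.4 kcal/mol: this step lies over the upper end of that span.

The barrier at B3LYP-D3(BJ)/def2-SVP with the class's median added came within 1.5 kcal/mol of the barrier at ωB97M-V/def2-TZVP in eight of ten or more of these steps: allow for as much on a next step of the class.

On this step itself 15.6 kcal/mol with the median added gives 28.0 kcal/mol, 1.4 kcal/mol from the 29.4 kcal/mol at ωB97M-V/def2-TZVP: within that allowance.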